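Student: Which bonds have to be made and broken to take `O=[C:8]1[CH2:9][CH:6]=[C:5]1c1ccncc1>>O=[C:8]=[C:5](c1ccncc1)[CH:6]=[CH2:9]` from left to right, and how high is the barrier for that?

Tutor: Start with the labels. C8-C9 breaks, C8-C5 rises to a double bond, C6-C9 rises to a double bond, and C5-C6 drops to a single bond. As drawn, from left to right, this step is an electrocyclic ring opening of a cyclobutenone to a vinylketene. Of these changes, the break of C8-C9 is the one that parts two atoms, and no new bond forms between atoms that are apart in the reactant.

Now look at the left-hand structure. It holds a four-membered ring of carbon atoms with a ketone in it and one ring double bond. C8 is the carbonyl carbon, with its oxygen outside the ring, and its ring neighbours are C9 and C5. C9 is a methylene carbon with two hydrogens, bonded to C8 and C6. C6 carries one hydrogen and is doubly bonded to C5. C5 carries no hydrogen: its substituent is a pyridine ring, attached through the carbon opposite the pyridine nitrogen. Every bond change in this step lies among C5, C6, C8 and C9, and no bond of the pyridine ring changes as drawn.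

The product is an open chain at these atoms, and the pyridine ring is the one ring left in it. C8 now bears only the oxygen and C5, with a double bond to each, and this is the ketene unit. C5 bears the pyridine ring and C6, and C6 is part of the new vinyl group, with C9 as its terminal methylene.

Both barriers are electronic energies in the gas phase, counted from the reactant at its lowest located minimum, on geometries from B3LYP-D3(BJ)/def2-SVP. This step's barrier reads 25.7 kcal/mol at B3LYP-D3(BJ)/def2-SVP and 24.0 kcal/mol at B3LYP-D3(BJ)/def2-TZVP, a move by -1.7 kcal/mol. The 578 steps of its class computed alike show -1.3 kcal/mol in the median for that change, eight of ten between -2.1 kcal/mol and -0.7 kcal/mol: this step lies inside that span. What to allow for on a next step of this class computed alike: 0.8 kcal/mol around the barrier at B3LYP-D3(BJ)/def2-SVP with the class's median added, as in eight of ten or more of these steps. On this step itself 25.7 kcal/mol with the median added gives 24.4 kcal/mol, 0.4 kcal/mol from the 24.0 kcal/mol at B3LYP-D3(BJ)/def2-TZVP: within that allowance.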